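`C[Si](C)(C)[C:7]1=[CH:6][C:1](=O)[C@@H:5]1F`

The case discussed here is one substituted ring. Read as drawn, the reactant is a four-membered carbocycle holding a ketone and one double bond. C7, one end of that double bond, bears a trimethylsilyl group. C6, the other end, bears a single hydrogen and is bonded to the carbonyl carbon C1. C5, the saturated ring carbon, bears a fluorine and a hydrogen, is a stereocentre as drawn, and closes the ring through its bonds to C1 and C7. The fluorine thus sits directly on one end of the bond that must break, the carbonyl oxygen sits on the other end, and the silyl group sits on C7, a neighbour of C5.

The step as drawn is `C[Si](C)(C)[C:7]1=[CH:6][C:1](=O)[C@@H:5]1F>>C[Si](C)(C)/[C:7]([CH:6]=[C:1]=O)=[CH:5]\F`. As drawn, from left to right, this step is an electrocyclic ring opening of a cyclobutenone to a vinylketene.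

On the right-hand side the ring is gone: C1-C5 breaks, and C1 carries its oxygen and C6 in a ketene unit. In the same step, as the drawing shows, C1-C6 rises to a double bond, C7-C5 rises to a double bond and C6-C7 drops to a single bond. The silyl group stays on C7 and the fluorine stays on C5 on both sides of the arrow. The drawing leaves open where on the path the transition state stands, how high it lies and how the two ends compare in energy.

Here the level is B3LYP-D3(BJ)/def2-SVP in the gas phase, energies are told in electronic energy and a barrier is measured from the minimum at the reactant end of the path, save where something else is named. Bond orders are Wiberg bond orders in the IAO basis. The path runs in one stage.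

The bond to look at is C1-C5, the ring bond between the carbonyl carbon and the fluorine-bearing carbon. At 3% of the stretch of the path in which the bonds change, the electronic energy at B3LYP-D3(BJ)/def2-SVP in the gas phase is 6.7 kcal/mol above the minimum at the reactant end of the path, with C1-C5 at 1.64 Å (bond order 0.84).

Where does the transition state lie? The transition state comes at 60% of the stretch of the path in which the bonds change.

How far has the bond change come at that saddle point? Judged by how far the bond change has come at the transition state, 56% (under 40% early, over 60% late), the transition state is central; the per cent of the stretch says where it lies on the way, which is another measure.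

How high is the saddle point? The calculation gives a barrier that comes to 21.3 kcal/mol above the minimum at the reactant end of the path, in electronic energy at B3LYP-D3(BJ)/def2-SVP in the gas phase. Beside it stands a barrier that comes to 25.3 kcal/mol above the minimum at the reactant end of the path, in electronic energy at ωB97M-V/def2-TZVP//B3LYP-D3(BJ)/def2-SVP in the gas phase.

Beyond the saddle point, C1-C5 is again the bond to look at. At 74% of the stretch of the path in which the bonds change, the electronic energy at B3LYP-D3(BJ)/def2-SVP in the gas phase is 18.3 kcal/mol above the minimum at the reactant end of the path, with C1-C5 at 2.22 Å (bond order 0.24). At 74% of that stretch the path is not yet at its end: the energy there lies 22.5 kcal/mol above the minimum at the product end of the path. The step comes with a reaction energy of -4.2 kcal/mol between the minima at the two ends of the path, in electronic energy at B3LYP-D3(BJ)/def2-SVP in the gas phase.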